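Which bonds have to be made in `[CH:4]#[N+:9][S-:5].CC(C)[C:8]1=[CH:6]CCC1>>CC(C)[C@@:8]12CCC[C@@H:6]1[S:5][N:9]=[CH:4]2`? Two: C4-C8 and S5-C6. And which have to be broken? None of the drawn bonds breaks outright.

As drawn, from left to right, this step is a 1,3-dipolar cycloaddition of a nitrile sulfide to an alkene.

What are you looking at on the left? The first molecule is a chain of three heavy atoms: C4 carries one hydrogen and is triple-bonded to N9, and N9 is bonded to S5. You will see a formal plus charge on N9 and a formal minus charge on S5. The second molecule is a five-membered carbon ring with a double bond between C8 and C6; C8 bears an isopropyl group and C6 bears one hydrogen.

And on the right? C8-C6 drops to a single bond, and C4-N9 is drawn as a double bond. The product carries no formal charges. A new five-membered ring runs through C8, C4, N9, S5 and C6, and it is fused to the old ring along C8-C6. C8 now has four carbon neighbours, C6 has S5 and a hydrogen among its four, and both are drawn as stereocentres.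

The zero of every barrier is the separated molecules; the level is B3LYP-D3(BJ)/def2-SVP throughout, and the kind of energy is electronic; the structures are the gas-phase ones throughout, and a solvent model is laid on them in single-point calculations.

From the gas phase to a conductor-like polarizable continuum model of toluene this step's barrier goes from 4.1 kcal/mol to 5.2 kcal/mol, and the shift is +1.1 kcal/mol.

In the class as counted, 570 steps, the shifts centre on a median of +1.4 kcal/mol, with eight of ten inside +0.9 kcal/mol to +2.3 kcal/mol; this step belongs to those counted and lies within that span.

If a further step of this class is in question, its barrier in the gas phase plus 1.4 kcal/mol stands for the one in the conductor-like model of toluene; the margin that goes with the estimate is 0.9 kcal/mol, the span's greatest distance from the median; the margin is on the shift alone, not on how true the continuum model is; the margin of this class is larger than half of its median shift (0.9 kcal/mol against 1.4 kcal/mol): in eight of ten counted steps the barrier shifts the same way, by +0.9 kcal/mol at one end and +2.3 kcal/mol at the other.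

For the step at hand, 4.1 kcal/mol plus 1.4 kcal/mol gives 5.5 kcal/mol; in the conductor-like model of toluene the calculation finds 5.2 kcal/mol, a distance of 0.3 kcal/mol, inside the margin; the barrier in the gas phase, left as it is, lies 1.1 kcal/mol from the value computed in the conductor-like model of toluene.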